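Which bonds have to be made and broken between the labelled atoms in `C[C:7]#[N+:9][N-:8][C:6](c1cccc(Cl)c1)=[CH2:4]>>C[C:7]1=[N:9][N:8]=[C:6](c2cccc(Cl)c2)[CH2:4]1`, and how far is its barrier corrected?

As drawn, from left to right, this step is a 1,5-electrocyclisation of an N-vinyl nitrile imine.

One bond has to be made, C7-C4, and no bond breaks outright. The remaining changes are changes of order between atoms that stay bonded. C6-C4, the double bond of the vinyl group, drops to a single bond. N8-C6, a single bond in the reactant, rises to a double bond. C7-N9 is drawn triple in the reactant and double in the product. N8-N9 is drawn single on both sides of the arrow.

The reactant is an open chain, and its reacting atoms run in the sequence C4, C6, N8, N9, C7. C4 is the terminal methylene end of the chain and bears two hydrogens. C6 carries the aryl substituent, a phenyl ring with chlorine meta to the point of attachment. N8 bears the formal negative charge and has no hydrogen. N9 bears the formal positive charge and is bonded to N8 and C7 alone. C7 is the other end of the chain and carries a methyl group. The two ends of the chain, C4 and C7, are the atoms joined by the new bond.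

The product is a neutral five-membered ring of three carbons and two nitrogens, with no formal charge left on any atom. In it, C4 is a ring methylene bonded to both C6 and C7, while C6 keeps its aryl substituent and C7 keeps its methyl group.

Both barriers count from the reactant at its lowest located minimum, at B3LYP-D3(BJ)/def2-SVP in the gas phase, with geometries and harmonic frequencies of that level; in this class one molecule passes through the saddle point.

The energy that vibrations keep at absolute zero, the zero-point energy, differs between starting point and saddle point: that difference is added.

The barrier goes from 17.2 kcal/mol in electronic energy to 16.5 kcal/mol with zero-point energy: by -0.7 kcal/mol.

In the 99 reactions counted for this class the median correction is -0.7 kcal/mol, four in five from -0.8 kcal/mol to -0.5 kcal/mol.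

Among these reactions a correction of -0.7 kcal/mol brought the electronic barrier to the one with zero-point energy, within a margin of 0.2 kcal/mol, in at least four cases in five.

For this reaction the median correction gives 16.5 kcal/mol, the computed barrier 16.5 kcal/mol: a gap of 0.0 kcal/mol, inside the margin.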